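`COC(=O)c1cc[n:3][c:5]([N:9]=[N+:1]=[N-:4])c1`

The question: how high is the barrier for closing this azide onto the ring nitrogen, and how does the number shift with the kind of energy and the level of theory?

C5 carries the azide chain N9, N1, N4 and is bonded to the ring nitrogen N3. The ester group sits on the ring carbon opposite N3. The reaction as drawn is `COC(=O)c1cc[n:3][c:5]([N:9]=[N+:1]=[N-:4])c1>>COC(=O)c1cc[n:3]2[c:5](c1)[n:9][n:1][n:4]2`. The step drawn here, read from left to right, is an azide-tetrazole ring closure. The one new bond is N3-N4, between the ring nitrogen and the end of the chain. The product holds a five-membered ring fused to the six-membered ring.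

From the structures one would expect N3 to attack N4 with its lone pair. The forecaster expected the cost to lie mainly in bending the azide chain and bringing the two atoms together. The ester group should make N3 a slightly poorer nucleophile and should raise the barrier a little. The forecaster judged that the added ring should put the closed form below the open azide. The ester group was thought to temper that gain.

Barriers are counted from the reactant at its lowest located minimum; unless something else is named they are given in electronic energy, in the gas phase, at ωB97M-V/def2-TZVP//B3LYP-D3(BJ)/def2-SVP. For this closure the calculation gives a 20.3 kcal/mol barrier in electronic energy above the reactant at its lowest located minimum at ωB97M-V/def2-TZVP//B3LYP-D3(BJ)/def2-SVP in the gas phase. The blind forecast of 20.0 kcal/mol for the barrier in electronic energy above the reactant at its lowest located minimum at ωB97M-V/def2-TZVP//B3LYP-D3(BJ)/def2-SVP in the gas phase was 0.3 kcal/mol too low, which counts as a hit.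

Now the kind of energy. Zero-point energy is the vibrational energy that a molecule keeps even in its lowest state. Including it gives a 19.8 kcal/mol barrier in electronic energy with zero-point energy above the reactant at its lowest located minimum at ωB97M-V/def2-TZVP//B3LYP-D3(BJ)/def2-SVP in the gas phase. Passing to enthalpy gives a 19.2 kcal/mol barrier in enthalpy above the reactant at its lowest located minimum at ωB97M-V/def2-TZVP//B3LYP-D3(BJ)/def2-SVP in the gas phase. At the geometry's own level, the same step looks like this in the shift: going from electronic energy to enthalpy at B3LYP-D3(BJ)/def2-SVP in the gas phase lowers the barrier, counted from the reactant at its lowest located minimum, by 1.1 kcal/mol. Free energy comes out as a 20.6 kcal/mol barrier in free energy (harmonic, 1 atm) above the reactant at its lowest located minimum at ωB97M-V/def2-TZVP//B3LYP-D3(BJ)/def2-SVP in the gas phase. Going from electronic energy to free energy (harmonic, 1 atm) at B3LYP-D3(BJ)/def2-SVP in the gas phase moves the barrier, counted from the reactant at its lowest located minimum, by 0.3 kcal/mol, which counts as about the same. Treating the low modes differently gives a 20.4 kcal/mol barrier in free energy (low modes after Grimme, 1 atm) above the reactant at its lowest located minimum at ωB97M-V/def2-TZVP//B3LYP-D3(BJ)/def2-SVP in the gas phase. Changing the standard state gives a 20.6 kcal/mol barrier in free energy (harmonic, 1 M) above the reactant at its lowest located minimum at ωB97M-V/def2-TZVP//B3LYP-D3(BJ)/def2-SVP in the gas phase. With both changes the value is a 20.4 kcal/mol barrier in free energy (low modes after Grimme, 1 M) above the reactant at its lowest located minimum at ωB97M-V/def2-TZVP//B3LYP-D3(BJ)/def2-SVP in the gas phase.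

Turning to the level of theory, the barrier in electronic energy above the reactant at its lowest located minimum in the gas phase, always with the saddle point and the minima on both sides as optimised at B3LYP-D3(BJ)/def2-SVP, comes to 20.8 kcal/mol at B3LYP-D3(BJ)/def2-SVP, 18.0 kcal/mol at B3LYP-D3(BJ)/6-31G(d), 21.4 kcal/mol at M06-2X/6-31G(d), 20.2 kcal/mol at PBE0-D3(BJ)/def2-TZVP and 20.3 kcal/mol at ωB97M-V/def2-TZVP. First, in electronic energy in the gas phase, the change from B3LYP-D3(BJ)/def2-SVP to B3LYP-D3(BJ)/6-31G(d)//B3LYP-D3(BJ)/def2-SVP lowers the barrier, counted from the reactant at its lowest located minimum, by 2.7 kcal/mol. Next, in electronic energy in the gas phase, the change from B3LYP-D3(BJ)/def2-SVP to M06-2X/6-31G(d)//B3LYP-D3(BJ)/def2-SVP moves the barrier, counted from the reactant at its lowest located minimum, by 0.6 kcal/mol, which counts as about the same. Last, in electronic energy in the gas phase, the change from B3LYP-D3(BJ)/def2-SVP to PBE0-D3(BJ)/def2-TZVP//B3LYP-D3(BJ)/def2-SVP moves the barrier, counted from the reactant at its lowest located minimum, by 0.6 kcal/mol, which counts as about the same.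

Where does the step lead? The path ends at a -4.9 kcal/mol reaction energy in electronic energy between the minima at the two ends of the path at ωB97M-V/def2-TZVP//B3LYP-D3(BJ)/def2-SVP in the gas phase. The two sides show a -4.9 kcal/mol reaction energy in electronic energy between the separate, relaxed molecules of the two sides at ωB97M-V/def2-TZVP//B3LYP-D3(BJ)/def2-SVP in the gas phase. The geometry's own method has a 0.6 kcal/mol reaction energy in electronic energy between the minima at the two ends of the path at B3LYP-D3(BJ)/def2-SVP in the gas phase. The blind forecast of -4.0 kcal/mol for the reaction energy in electronic energy between the separate, relaxed molecules of the two sides at ωB97M-V/def2-TZVP//B3LYP-D3(BJ)/def2-SVP in the gas phase was 0.9 kcal/mol too high, which counts as a hit.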